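Look at what sits on the ring in this reaction: `CC(=O)OCC[c:9]1[n:8][n:1][n:5](C)[n:4]1>>CC(=O)OCC[C:9]#[N+:4][N-:5]C.[N:8]#[N:1]`. What do you see on the reacting atoms? C9 carries a two-carbon chain that ends in the ester group, and N5 carries a methyl group. The ring runs from C9 through N8, N1, N5 and N4 back to C9, and neither N8 nor N1 bears a substituent. Now the right side. C9 and N4 are joined by a triple bond, N5 holds its methyl group, N4 bears the positive formal charge and N5 the negative one, and N8 and N1 have left as a molecule of dinitrogen. Which bonds must go? C9-N8 breaks and N5-N1 breaks. The step drawn here, read from left to right, is a loss of dinitrogen from a 2,5-disubstituted tetrazole to a nitrile imine.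

The saddle point and the minima on both sides were optimised at B3LYP-D3(BJ)/def2-SVP in the gas phase. Every other level you meet today is a single point on those geometries. So two questions are open. How high is the barrier? And how far does that number differ from level to level?

The level is B3LYP-D3(BJ)/def2-SVP in the gas phase and the energies are given in electronic energy, unless something else is named; a barrier is counted from the reactant at its lowest located minimum. Take the barrier on the level of the optimisation itself: the calculation finds a 45.6 kcal/mol barrier in electronic energy above the reactant at its lowest located minimum at B3LYP-D3(BJ)/def2-SVP in the gas phase. What do the single points say? The first one yields a 46.3 kcal/mol barrier in electronic energy above the reactant at its lowest located minimum at B3LYP/def2-SVP//B3LYP-D3(BJ)/def2-SVP in the gas phase. With another basis set, you get a 44.4 kcal/mol barrier in electronic energy above the reactant at its lowest located minimum at B3LYP-D3(BJ)/6-31G(d)//B3LYP-D3(BJ)/def2-SVP in the gas phase. Two levels remain, each with a functional of its own. One of them brings a 53.0 kcal/mol barrier in electronic energy above the reactant at its lowest located minimum at M06-2X/def2-TZVP//B3LYP-D3(BJ)/def2-SVP in the gas phase. The other brings a 53.5 kcal/mol barrier in electronic energy above the reactant at its lowest located minimum at ωB97X-D/def2-TZVP//B3LYP-D3(BJ)/def2-SVP in the gas phase.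

And the two sides of the reaction? Take the same levels in the same order. You start from a reaction energy of 26.2 kcal/mol in electronic energy between the separate, relaxed molecules of the two sides at B3LYP-D3(BJ)/def2-SVP in the gas phase. The single points continue with a reaction energy of 23.4 kcal/mol in electronic energy between the separate, relaxed molecules of the two sides at B3LYP/def2-SVP//B3LYP-D3(BJ)/def2-SVP in the gas phase. Next comes a reaction energy of 26.9 kcal/mol in electronic energy between the separate, relaxed molecules of the two sides at B3LYP-D3(BJ)/6-31G(d)//B3LYP-D3(BJ)/def2-SVP in the gas phase. The calculation then gives a reaction energy of 24.2 kcal/mol in electronic energy between the separate, relaxed molecules of the two sides at M06-2X/def2-TZVP//B3LYP-D3(BJ)/def2-SVP in the gas phase. The series closes with a reaction energy of 27.4 kcal/mol in electronic energy between the separate, relaxed molecules of the two sides at ωB97X-D/def2-TZVP//B3LYP-D3(BJ)/def2-SVP in the gas phase.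

Now return to the barrier and ask how far each level lies from the level of the optimisation. What does the dispersion term do? At B3LYP-D3(BJ)/def2-SVP, in electronic energy, the D3(BJ) dispersion term moves the barrier, counted from the reactant at its lowest located minimum, by 0.6 kcal/mol, which counts as about the same. What about the other basis set? Set against B3LYP-D3(BJ)/def2-SVP, B3LYP-D3(BJ)/6-31G(d)//B3LYP-D3(BJ)/def2-SVP lowers the barrier, counted from the reactant at its lowest located minimum, by 1.2 kcal/mol, both in electronic energy in the gas phase. Two shifts are left, in the order you already know. Set against B3LYP-D3(BJ)/def2-SVP, M06-2X/def2-TZVP//B3LYP-D3(BJ)/def2-SVP raises the barrier, counted from the reactant at its lowest located minimum, by 7.4 kcal/mol, both in electronic energy in the gas phase. Last of all, set against B3LYP-D3(BJ)/def2-SVP, ωB97X-D/def2-TZVP//B3LYP-D3(BJ)/def2-SVP raises the barrier, counted from the reactant at its lowest located minimum, by 7.9 kcal/mol, both in electronic energy in the gas phase.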